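What does changing one group on the diene, methyl to methoxy, do to the barrier of this ring closure?

The methyl member is drawn as `C[C:8]([CH:5]=[CH2:1])=[CH2:2].O=C[C:6](F)=[CH2:3]>>C[C:8]1=[CH:5][CH2:1][CH2:3][C@:6](F)(C=O)[CH2:2]1`, and the methoxy member as `CO[C:8]([CH:5]=[CH2:1])=[CH2:2].O=C[C:6](F)=[CH2:3]>>CO[C:8]1=[CH:5][CH2:1][CH2:3][C@:6](F)(C=O)[CH2:2]1`. The dienophile is the same in both, with fluorine and a formyl group on C6. Two bonds form: C1-C3 and C2-C6. A six-membered ring closes. C3-C6 drops to a single bond. C1-C5 drops to a single bond, C8-C2 drops to a single bond, and C5-C8 rises to a double bond.

The changed group stands on C8. That atom takes part in neither new bond. It is joined to C2, which receives one of them, and to C5, which lies between C8 and C1. Three questions are open. How high is the barrier in each member? What happens at each of the two new bonds? What charge sits on C2, the reacting atom next to the group?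

The barrier comes first. Throughout, the level is ωB97M-V/def2-TZVP//B3LYP-D3(BJ)/def2-SVP in the gas phase, the energies are given in electronic energy and a barrier is counted from the separated molecules, unless something else is named. In the calculation, from the methyl member to the methoxy member the barrier in electronic energy above the separated molecules at ωB97M-V/def2-TZVP//B3LYP-D3(BJ)/def2-SVP in the gas phase goes up by 1.5 kcal/mol, from 16.9 kcal/mol to 18.4 kcal/mol. Beside this pair stand the barriers from the structure optimisation itself: the barrier in electronic energy above the separated molecules at B3LYP-D3(BJ)/def2-SVP in the gas phase for the methoxy member, 9.9 kcal/mol, is higher than that for the methyl member, 8.5 kcal/mol.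

What do the transition states look like, starting at C2-C6, the new bond closest to the group? For the bonds and atoms from here on, the bond orders are of Wiberg's kind, in the IAO basis and the charges are IAO charges, at B3LYP-D3(BJ)/def2-SVP. Setting the two members side by side, the two members are about the same in the C2-C6 distance, the charge on C1, the charge on C3 and the charge on C6, all at the transition state.

And within each member, how does C2-C6 compare with C1-C3, whose C1 lies two bonds from C8? C2-C6 at the transition state of the methyl member, 2.56 Å, is longer than C1-C3, 2.04 Å. In the other member, C1-C3 at the transition state of the methoxy member, 2.01 Å, is shorter than C2-C6, 2.54 Å.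

Which of the new bonds has come further? At the transition state of the methyl member, C2-C6 is less advanced than C1-C3, and at the transition state of the methoxy member, C2-C6 is less advanced than C1-C3.

Where on the path do these structures stand? Along the reaction coordinate, the transition state is early in both members.

Where does the step end? For the finished ring, the reaction energy in electronic energy between the separate, relaxed molecules of the two sides at ωB97M-V/def2-TZVP//B3LYP-D3(BJ)/def2-SVP in the gas phase for the methyl member, -50.1 kcal/mol, and that for the methoxy member, -49.7 kcal/mol, are about the same.

What remains is the atom next to the group. At C2, the charge on C2 at the transition state of the methyl member, -0.27 e, is more positive than that at the transition state of the methoxy member, -0.35 e.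

Does the charge on C2 go along with the barrier here?

In this pair the lower barrier in electronic energy above the separated molecules at ωB97M-V/def2-TZVP//B3LYP-D3(BJ)/def2-SVP in the gas phase goes with the less negative charge on C2 at the transition state.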